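A: Take the drawing: `N#C[C:4]1=[C:11](C#N)[C@:2]2(C(F)(F)F)[CH:8]=[CH:10][C@H:3]1[CH2:7][CH2:9]2>>N#C[c:4]1[c:11](C#N)[c:2](C(F)(F)F)[cH:8][cH:10][cH:3]1.[CH2:7]=[CH2:9]`. The forecaster reasoned from the start that the ring carbons already held two double bonds and would need only the loss of the bridge to become a benzene ring.

B: Give the step its name before we go on.

A: The step drawn here, read from left to right, is a retro-Diels-Alder loss of an alkene from a bicyclooctadiene to an arene.

B: What sits where on that skeleton?

A: Cyano groups stand on C4 and C11, and the trifluoromethyl group stands on the bridgehead C2. The other bridgehead, C3, carries a hydrogen. C7 and C9 are the two methylene carbons of the bridge, and C2-C9 and C3-C7 are the two bonds that break.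

B: What did the forecaster make of the cost?

A: The forecaster reasoned that two carbon-carbon sigma bonds breaking at once should cost energy before the new ring paid anything back. It thought the cyano groups would temper that cost by stabilising radical-like character at the bridgeheads.

B: And the two breaking bonds, how were they pictured?

A: The forecaster pictured them nearly in balance, with a slight difference between them. It argued that the quaternary C2, with its trifluoromethyl group beside the cyano-bearing C11, would make C2-C9 the longer partial bond. C3-C7 should stay a little shorter.

B: And the overall look of the saddle point?

A: The forecaster concluded that both bonds would be partly broken at the transition state, and it judged that the transition state would be central.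

B: Now the calculation. Where do the two ends of the step lie?

A: Energies are given in free energy (low modes after Grimme, 1 atm) at ωB97M-V/def2-TZVP//B3LYP-D3(BJ)/def2-SVP in the gas phase, unless something else is named, and a barrier is counted from the reactant at its lowest located minimum. The step carries a reaction energy in free energy (low modes after Grimme, 1 atm) between the separate, relaxed molecules of the two sides at ωB97M-V/def2-TZVP//B3LYP-D3(BJ)/def2-SVP in the gas phase that comes to -7.5 kcal/mol.

B: And how high is the climb between them?

A: The calculation gives a barrier of 34.9 kcal/mol in free energy (low modes after Grimme, 1 atm) above the reactant at its lowest located minimum at ωB97M-V/def2-TZVP//B3LYP-D3(BJ)/def2-SVP in the gas phase. The blind forecast of 36.0 kcal/mol for the barrier in free energy (low modes after Grimme, 1 atm) above the reactant at its lowest located minimum at ωB97M-V/def2-TZVP//B3LYP-D3(BJ)/def2-SVP in the gas phase lies 1.1 kcal/mol over the calculated value and counts as a hit.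

B: What happens to the geometry on the way up? Take the bond to the substituted bridgehead.

A: The path starts with a C2-C9 distance of 1.58 Å at the reactant end of the path and reaches a C2-C9 distance of 2.14 Å at the transition state. The forecast of 2.25 Å for C2-C9 is 0.11 Å longer than the calculated value and counts as a hit.

B: And the bond at the bridgehead that carries the hydrogen?

A: Here the path runs from a C3-C7 distance of 1.57 Å at the reactant end of the path to a C3-C7 distance of 2.11 Å at the transition state. The forecast of 2.15 Å for C3-C7 is 0.04 Å longer than the calculated value and counts as a hit.

B: Lengths are one measure. What do the electrons say about those two bonds?

A: Charges are IAO charges and bond orders are Wiberg bond orders in the IAO basis, at B3LYP-D3(BJ)/def2-SVP. The bond order of C2-C9 at the transition state, 0.43, and that of C3-C7, 0.45, are about the same.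

B: What about the rest of the skeleton at that point?

A: The two drawn double bonds of the ring stand at C11-C4 with a bond order of 1.47 at the transition state and C10-C8 with a bond order of 1.66. Next to C2 the ring has C2-C11 with a bond order of 1.16 and C2-C8 with a bond order of 1.20. Next to C3 it has C4-C3 with a bond order of 1.17 and C3-C10 with a bond order of 1.21. The departing bridge itself has C7-C9 with a bond order of 1.45.

B: What do the atoms of the bridge carry?

A: On the one side the path has a charge of -0.23 e on C7 at the reactant end of the path and then a charge of -0.26 e on C7 at the transition state. On the other it has a charge of -0.24 e on C9 at the reactant end of the path and then a charge of -0.26 e on C9 at the transition state.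

B: And the two bridgeheads?

A: The substituted one has a charge of -0.02 e on C2 at the reactant end of the path and then a charge of -0.02 e on C2 at the transition state. The one with the hydrogen has a charge of -0.11 e on C3 at the reactant end of the path and then a charge of -0.09 e on C3 at the transition state.

B: What shape does the path take?

A: The path runs in one stage.

B: How do the two breaking bonds compare in progress?

A: C2-C9 stands at 54% of its change in bond order at the transition state, and C3-C7 stands at 52% of its change in bond order. C2-C9 and C3-C7 are about equally far along at the transition state, with a synchronicity of 0.98 at the transition state.

B: What kind of saddle point is this, then?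

A: On average the two breaking bonds stand at 53% of their change in bond order at the transition state. The blind forecast that the transition state would be central holds: this is a central transition state.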